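Let us put ourselves where the forecaster stood. It could see the structures, the bonds that change, the level and the medium, and it could see no number of the calculation. We draw what it had on the board: `C[S:7]CC1OCCO1.CO[CH2:6][Br:1]>>CO[CH2:6][S@+:7](C)CC1OCCO1.[Br-:1]`. As drawn, from left to right, this step is a bimolecular alkylation of a sulfide by an alkyl halide to a sulfonium salt. Next we name the two molecules: partner A is `C[S:7]CC1OCCO1`, which bears S7, and partner B is `CO[CH2:6][Br:1]`, which bears Br1 and C6. In partner A, S7 carries a methyl group and a methylene group, and that methylene leads to a ring of five atoms with two oxygens in it. In partner B, C6 is a methylene carbon between a methoxy oxygen and Br1. Reading the two sides of the arrow, S7-C6 forms and C6-Br1 breaks, and a sulfonium cation stands beside a free bromide.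

What would one reason from this alone? The forecaster reasoned that the oxygen on C6 would donate a lone pair into the carbon as it grows electron-deficient. It thought that this oxygen would weaken the bond to bromine and make C6 unusually reactive. It expected S7 to be a good nucleophile, with the ring on its other arm changing little. It reasoned that a bond to bromine this easily loosened should keep the barrier down, and it expected a well-solvated ion pair to help as well. The forecaster pictured a transition state with C6-Br1 stretched well beyond its normal length and S7-C6 still quite long. The forecaster guessed a figure for the barrier and one for each of the two lengths. With the bond to bromine only partly broken and the new bond far from formed, the transition state should be early rather than central.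

Now we turn to the calculation, and we begin with the height of the climb. The level is ωB97M-V/def2-TZVP//B3LYP-D3(BJ)/ma-def2-SVP (with p functions on hydrogen) in a conductor-like polarizable continuum model of acetonitrile and the energies are given in free energy (low modes after Grimme, 1 M), unless something else is named; a barrier is counted from the complex of the two partners; the geometries were optimised in that medium too. For reference we note a barrier in electronic energy above the separated molecules at B3LYP-D3(BJ)/ma-def2-SVP (with p functions on hydrogen) in a conductor-like polarizable continuum model of acetonitrile that comes to 2.6 kcal/mol. The quantity we want on the board is a barrier in free energy (low modes after Grimme, 1 M) above the complex of the two partners at ωB97M-V/def2-TZVP//B3LYP-D3(BJ)/ma-def2-SVP (with p functions on hydrogen) in a conductor-like polarizable continuum model of acetonitrile that comes to 11.3 kcal/mol. The blind forecast of 11.0 kcal/mol for the barrier in free energy (low modes after Grimme, 1 M) above the complex of the two partners at ωB97M-V/def2-TZVP//B3LYP-D3(BJ)/ma-def2-SVP (with p functions on hydrogen) in a conductor-like polarizable continuum model of acetonitrile came out 0.3 kcal/mol too low, which counts as a hit. Across the whole path the calculation has a reaction energy of -1.1 kcal/mol in free energy (low modes after Grimme, 1 M) between the minima at the two ends of the path at ωB97M-V/def2-TZVP//B3LYP-D3(BJ)/ma-def2-SVP (with p functions on hydrogen) in a conductor-like polarizable continuum model of acetonitrile.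

What goes into that climb? We look at the frontier orbitals, then at the two partners. Partner A brings the HOMO of partner A at -6.4 eV at B3LYP-D3(BJ)/ma-def2-SVP (with p functions on hydrogen) and the LUMO of partner A at 0.3 eV at B3LYP-D3(BJ)/ma-def2-SVP (with p functions on hydrogen). Partner B brings the HOMO of partner B at -7.7 eV at B3LYP-D3(BJ)/ma-def2-SVP (with p functions on hydrogen) and the LUMO of partner B at -0.9 eV at B3LYP-D3(BJ)/ma-def2-SVP (with p functions on hydrogen). Crossing between the two molecules, the gap from the HOMO of partner A to the LUMO of partner B at B3LYP-D3(BJ)/ma-def2-SVP (with p functions on hydrogen), 5.5 eV, is smaller than the gap from the HOMO of partner B to the LUMO of partner A at B3LYP-D3(BJ)/ma-def2-SVP (with p functions on hydrogen), 8.0 eV. Now we pull the saddle point apart into its two partners. The electronic distortion energy of partner B at B3LYP-D3(BJ)/ma-def2-SVP (with p functions on hydrogen) in a conductor-like polarizable continuum model of acetonitrile, 13.5 kcal/mol, is larger than that of partner A, 0.6 kcal/mol. Against that stands an electronic interaction energy of -11.4 kcal/mol between the two distorted partners at the transition state at B3LYP-D3(BJ)/ma-def2-SVP (with p functions on hydrogen) in a conductor-like polarizable continuum model of acetonitrile.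

On to the geometry, and we take the forming bond to begin with. It ends as S7-C6 measuring 1.91 Å at the product end of the path, and the saddle point has S7-C6 measuring 2.64 Å at the transition state. The forecast of 2.45 Å for S7-C6 came out 0.19 Å too short. On the bond to bromine we start from C6-Br1 measuring 2.08 Å at the reactant end of the path and arrive at C6-Br1 measuring 2.84 Å at the transition state. The forecast of 2.55 Å for C6-Br1 came out 0.29 Å too short. Around C6 the optimised structure shows an angle S7-C6-Br1 of 151° at the transition state. The motion across the saddle point comes with a single imaginary frequency of 141i cm-1. S7-C6 makes up 56% of the stretching of the two forming and breaking bonds in the imaginary mode, and C6-Br1 makes up 44% of the stretching of the two forming and breaking bonds in the imaginary mode.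

How far has the electronic change gone? Charges are IAO charges and bond orders are Wiberg bond orders in the IAO basis, at B3LYP-D3(BJ)/ma-def2-SVP (with p functions on hydrogen). On Br1 we write down Br1 with a charge of -0.26 e at the reactant end of the path, and beside it Br1 with a charge of -0.83 e at the transition state. On S7 we write down S7 with a charge of 0.04 e at the reactant end of the path, and beside it S7 with a charge of 0.20 e at the transition state. The two bonds at the saddle point carry an S7-C6 bond order of 0.28 and a C6-Br1 bond order of 0.21. S7-C6 has covered 32% of the way to its product bond order, and C6-Br1 has covered 75% of the way to its product bond order. On average the two forming and breaking bonds stand at 54% of their change in bond order, and the calculation adds a synchronicity of 0.59 at the transition state. As to the look of the transition state, the blind forecast that the transition state would be early does not hold: the transition state is central.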